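`COC(=O)C[C@@:1]1(C)[CH2:7][N:3]1[N:2]=O`

A: Two bonds have to break, C1-N3 and C7-N3, in `COC(=O)C[C@@:1]1(C)[CH2:7][N:3]1[N:2]=O>>COC(=O)C[C:1](C)=[CH2:7].O=[N+:2]=[N-:3]`.

B: The reactant holds a three-membered ring. What else changes between the two sides?

A: C1-C7 rises to a double bond, and C1 keeps its methyl group and its ester arm. N3 leaves with N2 and the oxygen, and N3-N2 rises to a double bond.

A: The step drawn here, read from left to right, is a cheletropic loss of nitrous oxide from an N-nitrosoaziridine.

B: How high is the barrier, then? From which zero is it counted, and what happens to the number when the kind of energy changes?

A: Take the convention first: barriers are counted from the reactant at its lowest located minimum; unless something else is named they are given in electronic energy, in the gas phase, at ωB97M-V/def2-TZVP//B3LYP-D3(BJ)/def2-SVP. On that footing the calculation finds a barrier in electronic energy above the reactant at its lowest located minimum at ωB97M-V/def2-TZVP//B3LYP-D3(BJ)/def2-SVP in the gas phase that comes to 25.5 kcal/mol.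

B: That is a bare electronic energy. What does zero-point energy make of it?

A: The step then carries a barrier in electronic energy with zero-point energy above the reactant at its lowest located minimum at ωB97M-V/def2-TZVP//B3LYP-D3(BJ)/def2-SVP in the gas phase that comes to 23.6 kcal/mol.

B: And enthalpy?

A: Here the step has a barrier in enthalpy above the reactant at its lowest located minimum at ωB97M-V/def2-TZVP//B3LYP-D3(BJ)/def2-SVP in the gas phase that comes to 23.7 kcal/mol.

B: Now the free energy. What exactly do you mean by it?

A: It is the gap between the transition state and the starting minimum that enters the rate constant of a step, with thermal motion counted in.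

A: For this step the computed value is a barrier in free energy (harmonic, 1 atm) above the reactant at its lowest located minimum at ωB97M-V/def2-TZVP//B3LYP-D3(BJ)/def2-SVP in the gas phase that comes to 22.6 kcal/mol.

B: And the shift at the level of the geometries?

A: Going from electronic energy to free energy (harmonic, 1 atm) at B3LYP-D3(BJ)/def2-SVP in the gas phase lowers the barrier, counted from the reactant at its lowest located minimum, by 2.9 kcal/mol.

B: What about the low modes?

A: Their other treatment leads to a barrier in free energy (low modes after Grimme, 1 atm) above the reactant at its lowest located minimum at ωB97M-V/def2-TZVP//B3LYP-D3(BJ)/def2-SVP in the gas phase that comes to 23.2 kcal/mol.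

B: And the standard state?

A: With the other standard state the step has a barrier in free energy (harmonic, 1 M) above the reactant at its lowest located minimum at ωB97M-V/def2-TZVP//B3LYP-D3(BJ)/def2-SVP in the gas phase that comes to 22.6 kcal/mol. Its partner for the low modes is a barrier in free energy (low modes after Grimme, 1 M) above the reactant at its lowest located minimum at ωB97M-V/def2-TZVP//B3LYP-D3(BJ)/def2-SVP in the gas phase that comes to 23.2 kcal/mol.

B: All of these share one zero. Which other starting point is there?

A: The path has a minimum of its own at its reactant end. That count gives a barrier in electronic energy above the minimum at the reactant end of the path at ωB97M-V/def2-TZVP//B3LYP-D3(BJ)/def2-SVP in the gas phase that comes to 25.9 kcal/mol.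

B: Where does the step lead?

A: The step has a reaction energy of -25.2 kcal/mol in electronic energy between the minima at the two ends of the path at ωB97M-V/def2-TZVP//B3LYP-D3(BJ)/def2-SVP in the gas phase. It also has a reaction energy of -28.2 kcal/mol in electronic energy between the minima at the two ends of the path at B3LYP-D3(BJ)/def2-SVP in the gas phase.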